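Two bonds have to be made in `Clc1ccccc1[N:8]=[N+:2]=[N-:7].N#C[C:5]#[C:3]C#N>>N#C[c:5]1[n:8](-c2ccccc2Cl)[n:2][n:7][c:3]1C#N`: N8-C5 and N7-C3. No bond is drawn as breaking. N8 is the azide nitrogen that carries the chlorine-bearing benzene ring, N7 is the terminal azide nitrogen, and C5 and C3 are the two alkyne carbons, each bearing a cyano group. The product `N#Cc1nnn(-c2ccccc2Cl)c1C#N` has a five-membered ring of three nitrogen atoms and two carbon atoms. As drawn, from left to right, this step is a 1,3-dipolar cycloaddition of an azide to an alkyne.

On which structures do the energies of this step stand? The saddle point and the minima on both sides were optimised at B3LYP-D3(BJ)/def2-SVP, and each of the other levels named below is a single point on those structures. Unless something else is named, barriers are counted from the separated molecules and given in electronic energy, in the gas phase, at B3LYP-D3(BJ)/def2-SVP.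

How high is the saddle point at the level of the geometry, and where does the product lie? The calculation gives a barrier of 10.7 kcal/mol at B3LYP-D3(BJ)/def2-SVP in the gas phase, in electronic energy, above the separated molecules. Beside this barrier stands a -65.8 kcal/mol reaction energy at B3LYP-D3(BJ)/def2-SVP in the gas phase, in electronic energy, between the separate, relaxed molecules of the two sides.

What happens if the same functional is paired with another basis set? For this question the next level is B3LYP-D3(BJ)/def2-TZVP. On those geometries the calculation yields a barrier of 12.9 kcal/mol at B3LYP-D3(BJ)/def2-TZVP//B3LYP-D3(BJ)/def2-SVP in the gas phase, in electronic energy, above the separated molecules. The two sides of the reaction are separated by a -60.7 kcal/mol reaction energy at B3LYP-D3(BJ)/def2-TZVP//B3LYP-D3(BJ)/def2-SVP in the gas phase, in electronic energy, between the separate, relaxed molecules of the two sides. In electronic energy in the gas phase, the change from B3LYP-D3(BJ)/def2-SVP to B3LYP-D3(BJ)/def2-TZVP//B3LYP-D3(BJ)/def2-SVP raises the barrier, counted from the separated molecules, by 2.2 kcal/mol.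

And if that basis set stays and another functional takes over? This question leads to PBE0-D3(BJ)/def2-TZVP. Here the saddle point stands at a barrier of 11.8 kcal/mol at PBE0-D3(BJ)/def2-TZVP//B3LYP-D3(BJ)/def2-SVP in the gas phase, in electronic energy, above the separated molecules. For the whole step this level has a -71.6 kcal/mol reaction energy at PBE0-D3(BJ)/def2-TZVP//B3LYP-D3(BJ)/def2-SVP in the gas phase, in electronic energy, between the separate, relaxed molecules of the two sides. In electronic energy in the gas phase, the change from B3LYP-D3(BJ)/def2-SVP to PBE0-D3(BJ)/def2-TZVP//B3LYP-D3(BJ)/def2-SVP raises the barrier, counted from the separated molecules, by 1.1 kcal/mol.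

Two levels with other basis sets remain. What does M06-2X/6-31G(d) make of these structures? On the same geometries the result is a barrier of 13.4 kcal/mol at M06-2X/6-31G(d)//B3LYP-D3(BJ)/def2-SVP in the gas phase, in electronic energy, above the separated molecules. For the step as a whole there is a -73.4 kcal/mol reaction energy at M06-2X/6-31G(d)//B3LYP-D3(BJ)/def2-SVP in the gas phase, in electronic energy, between the separate, relaxed molecules of the two sides. In electronic energy in the gas phase, the change from B3LYP-D3(BJ)/def2-SVP to M06-2X/6-31G(d)//B3LYP-D3(BJ)/def2-SVP raises the barrier, counted from the separated molecules, by 2.7 kcal/mol.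

What remains to be asked of ωB97X-D/6-311+G(d,p), the last level on these structures? The saddle point now has a barrier of 14.6 kcal/mol at ωB97X-D/6-311+G(d,p)//B3LYP-D3(BJ)/def2-SVP in the gas phase, in electronic energy, above the separated molecules. The product side comes with a -71.7 kcal/mol reaction energy at ωB97X-D/6-311+G(d,p)//B3LYP-D3(BJ)/def2-SVP in the gas phase, in electronic energy, between the separate, relaxed molecules of the two sides. In electronic energy in the gas phase, the change from B3LYP-D3(BJ)/def2-SVP to ωB97X-D/6-311+G(d,p)//B3LYP-D3(BJ)/def2-SVP raises the barrier, counted from the separated molecules, by 3.9 kcal/mol.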